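Look first at what sits on and next to the reacting atoms in `O=[C:7]=[CH:6]F.CC(C)=[C:9]=[O:4]>>CC(C)=[C:9]1[C@H:6](F)[C:7](=O)[O:4]1`: fluorine stands on C6, and two methyl groups stand on the carbon next to C9. As drawn, from left to right, this step is a [2+2] cycloaddition of two ketenes to a 4-alkylidene beta-lactone (the diketene type).

What are the molecules, then? On the left you have two ketenes: `O=[C:7]=[CH:6]F`, the fluorinated one, with C6 at its end and C7 as its central carbon, and `CC(C)=[C:9]=[O:4]`, the dimethyl ketene, with C9 as its central carbon and O4 as its oxygen. On the right you have one molecule, `CC(C)=[C:9]1[C@H:6](F)[C:7](=O)[O:4]1`. Which bonds are new? C6-C9 forms, joining the fluorine-bearing end of one ketene to the central carbon of the other. C7-O4 forms, joining the central carbon of the fluorinated ketene to the oxygen of the dimethyl ketene. And what is gone? C6-C7 drops to a single bond, and C9-O4 drops to a single bond. How large is the new ring? You can count four atoms in it. C6 is a stereocentre in the product, drawn as one configuration.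

A reaction energy here is the product side's energy less the reactant side's, taken between the separate, relaxed molecules of the two sides; throughout this class two molecules become one; a single level serves throughout, B3LYP-D3(BJ)/def2-SVP in the gas phase, for geometries and harmonic frequencies too; 298.15 K, every species an ideal gas at 1 atm. The correction of this step is +16.8 kcal/mol: its reaction energy is -43.6 kcal/mol in electronic energy and -26.8 kcal/mol in free energy. +13.8 kcal/mol is the entropy term by itself: two freely moving molecules have become one, which trades translation and rotation for vibration; zero-point energy and thermal enthalpy make up the other +3.0 kcal/mol of the correction. Taking every class together, over 22,021 computed steps in which two molecules become one, none larger than 28 non-hydrogen atoms, around a median of +18.1 kcal/mol, four in five of the corrections lie from +16.1 kcal/mol to +19.7 kcal/mol; for a step whose class is not counted, that gives: electronic reaction energy plus 18.1 kcal/mol, margin 2.0 kcal/mol. That count is mostly of cycloadditions, though, and a whole class of any kind can lie outside its margin, often at about 15 kcal/mol. Narrowed to this class (134 counted steps) the median correction is +17.4 kcal/mol and four in five fall between +16.9 kcal/mol and +18.1 kcal/mol; the step told here stands under that range. The class's rule gives a further step's reaction energy in free energy as its electronic reaction energy plus 17.4 kcal/mol, give or take 0.7 kcal/mol, that range's farthest reach from its median; the two margins come from how far the corrections scatter; the error of the level itself is in neither. For this step the count of molecules alone leads to -25.5 kcal/mol, the calculation to -26.8 kcal/mol: a gap of 1.3 kcal/mol, inside the count's margin of 2.0 kcal/mol. With the class's median instead, -43.6 kcal/mol plus 17.4 kcal/mol makes -26.2 kcal/mol, 0.6 kcal/mol away from the computed -26.8 kcal/mol, inside the class's margin of 0.7 kcal/mol; on this step the class's rule is the closer of the two; since the class's margin is the longer side of the class's range, a step beyond the end nearer the median can still lie inside that margin.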